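`C[CH:9](C)[C@@H:3](N)[C:6](C)(C)[OH:5]`

C3 carries an amino group, a hydrogen and the isopropyl group through its carbon C9. C6, its neighbour, carries two methyl groups and the hydroxyl oxygen O5. So I have two adjacent saturated carbons, each with one group that moves. The reaction as drawn is `C[CH:9](C)[C@@H:3](N)[C:6](C)(C)[OH:5]>>C[CH:9](C)[C:6](C)(C)[C@@H:3](N)[OH:5]`. I read the changes off it. C3-C9 breaks. C6-O5 breaks. C6-C9 forms. C3-O5 forms. The isopropyl group and the hydroxyl group trade places. That makes two bonds broken and two bonds formed in one step, with a ring of four atoms at the transition state: C3, C6, O5 and C9.

I take up the forecaster's reasoning now. The forecaster reasoned that stretching two sigma bonds at once would be expensive. The forecaster argued that the isopropyl carbon would bridge poorly and would have to travel further. The amino group on C3 should hold the deficiency that would emerge there. The forecaster expected C3-C9 to change earlier than C6-C9. The forecaster concluded that the path would run in two stages. The transition state should sit near the middle of the coordinate since reactant and product would be neutral and of similar type.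

I commit to walking the path from the reactant end. Unless something else is named, an energy here is an electronic energy at B3LYP-D3(BJ)/def2-SVP in the gas phase, and a barrier is counted from the minimum at the reactant end of the path. By bond order is meant the Wiberg bond order in the IAO basis.

I look at C3-C9 and C6-O5: at 25% of the stretch of the path in which the bonds change the electronic energy at B3LYP-D3(BJ)/def2-SVP in the gas phase is 73.9 kcal/mol above the minimum at the reactant end of the path, with C6-C9 at 2.51 Å (bond order 0.07), C3-O5 at 2.38 Å (0.03), C3-C9 at 2.11 Å (0.61), C6-O5 at 1.87 Å (0.64).

Where does the transition state lie? The transition state comes at 46% of the stretch of the path in which the bonds change. The blind forecast that the transition state would be central holds: judged by how far the bond changes have come at the transition state, 49% on average (under 40% early, over 60% late), the transition state is central; the per cent of the stretch says where it lies on the way, which is another measure.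

How high is that saddle? The calculation yields a barrier of 98.7 kcal/mol in electronic energy above the minimum at the reactant end of the path at ωB97M-V/def2-TZVP//B3LYP-D3(BJ)/def2-SVP in the gas phase. For the path itself it has a barrier of 92.8 kcal/mol in electronic energy above the minimum at the reactant end of the path at B3LYP-D3(BJ)/def2-SVP in the gas phase. The blind forecast of 52.0 kcal/mol for the barrier in electronic energy above the minimum at the reactant end of the path at B3LYP-D3(BJ)/def2-SVP in the gas phase was 40.8 kcal/mol too low.

Do the four bonds change together or one after the other? The blind forecast that the path would run in two stages does not hold: along the path the bonds change in one stage. As to C9 and its two bonds, the forecast that C3-C9 would change before C6-C9 along the path holds: along the path C6-C9 lags behind C3-C9. C3-C9 reaches half of its change at 33% of the stretch of the path in which the bonds change, and C6-C9 reaches half of its change at 55% of that stretch. For O5 and its two bonds, C6-O5 reaches half of its change at 34% of that stretch, and C3-O5 reaches half of its change at 67% of that stretch.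

I turn to the new bonds, C6-C9 and C3-O5: at 98% of the stretch of the path in which the bonds change the electronic energy at B3LYP-D3(BJ)/def2-SVP in the gas phase is 24.4 kcal/mol above the minimum at the reactant end of the path, with C6-C9 at 1.74 Å (bond order 0.91), C3-O5 at 1.70 Å (0.77), C3-C9 at 2.59 Å (0.01), C6-O5 at 2.46 Å (0.01).

The point at 98% of that stretch is not the path's end: its energy stands 28.4 kcal/mol above the minimum at the product end of the path. The calculation gives a -4.0 kcal/mol reaction energy in electronic energy between the minima at the two ends of the path at B3LYP-D3(BJ)/def2-SVP in the gas phase.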